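`[Au+:1]<-1(<-[C:5](C)#[C:3]1c1c([NH2:4])nc(n(c1)[C@@H]1C(C=CCO1)=C)=O)<-[P:2](c1ccccc1)(c1ccccc1)c1ccccc1`

You ask what N4 must pay to reach the alkyne on gold, so start at the drawing and walk along it. Take the step as drawn: `[Au+:1]<-1(<-[C:5](C)#[C:3]1c1c([NH2:4])nc(n(c1)[C@@H]1C(C=CCO1)=C)=O)<-[P:2](c1ccccc1)(c1ccccc1)c1ccccc1>>[Au:1](<-[P:2](c1ccccc1)(c1ccccc1)c1ccccc1)[C:3]1=[C:5](C)[NH2+:4]c2c1cn([C@H]1OCC=CC1=C)c(=O)n2`. Begin at the six-membered ring with the oxygen in it and the methylidene group on it. Its carbon beside that oxygen is bonded to a ring nitrogen of the pyrimidinone, and the carbonyl carbon is next along. Go round that ring to the carbon bearing the amino group, N4, and on to its neighbour, the ring carbon bonded to C3. C3 is triply bonded to C5, C5 carries a methyl group, and both alkyne carbons lead to Au1, the end of the walk.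

What happens here is the closure of a five-membered ring by a neighbouring heteroatom on a gold-bound alkyne. An arrow marks a ligand atom that lends electrons to the metal, and arrows from neighbouring carbons stand for one side-on hold. The ligands of Au1 at the start include triphenylphosphine. Both energies and geometries were produced by a neural network potential, OrbMol v2. The whole holds a single positive charge in all, with no counterion. As drawn, C5-N4 forms, and Au1-C5 breaks.

The forecaster saw the structures, the type of step, the method and a remark on the start, but no number. The forecaster took the gold for a linear cation whose phosphine tempered its pull on the alkyne without removing it. It judged that positive charge built better at C5, beside the methyl group, than at C3, beside the electron-poor ring, and it pictured the gold slipping to a single bond at C3. It took N4 for a weak nucleophile, with its lone pair spread into the pyrimidinone, and it counted the cost of turning that pair away and pyramidalising the nitrogen. It found the closure awkward too, with a rigid tether and a linear alkyne that had to bend toward N4. With no base present, the product kept both protons on a charged, poorly basic nitrogen, and the forecaster judged that this offset most of the gain from trading a pi bond for a sigma bond. It therefore looked for a mildly uphill step with a late saddle point and a moderately high barrier.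

Now for the calculation. OrbMol v2 aims to copy ωB97M-V/def2-TZVPD; a small network trained at this level on like steps corrected its electronic energies. Zero-point energy is left out of the electronic energies. The scale is gas-phase electronic energy, from the starting minimum, unless said otherwise. The step has a barrier that comes to 22.9 kcal/mol in electronic energy. One starting conformer lies behind the barrier. For the barrier in electronic energy the guess stood at 23.0 kcal/mol, 0.1 kcal/mol too high. It carries 24.2 kcal/mol as the free energy of activation at 298 K and one atmosphere (Grimme's treatment of low modes). The correction enters the electronic energy only, and the thermal terms are the potential's own.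

The second minimum sits 4.5 kcal/mol above the first in electronic energy. For end minus start in electronic energy the guess stood at 10.0 kcal/mol, 5.5 kcal/mol too high. In free energy at 298 K the end lies at 8.7 kcal/mol against the start. That leaves 18.4 kcal/mol in electronic energy for the reverse step.

Turn now to the atoms. At the saddle point C5-N4 is 2.23 Å, in the second minimum 1.53 Å. The guess for C5-N4 at the transition state, 1.85 Å, was 0.38 Å too short. In the first minimum Au1-C5 is 2.29 Å, at the saddle point 2.89 Å, in the second minimum 3.14 Å. For Au1-C5 at the saddle the guess stood at 2.75 Å, 0.14 Å too short. At the transition state Au1-C3 stands at 2.10 Å; it is 2.29 Å in the first minimum and 2.06 Å in the second minimum. In the first minimum C3-C5 is 1.23 Å, at the transition state 1.27 Å, in the second minimum 1.33 Å. The angle Au1-C3-C5 moves from 74° in the first minimum to 116° in the transition structure and to 134° in the second minimum. The angle P2-Au1-C3 is 166° both at the transition state and in the second minimum.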